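What is the barrier of the step `C(/C(=C1\N(c2ccccc2F)C(=O)CS1)[C:4](=O)[O-:6])#N.[Br:3][CH2:8]C=C>>C1(/SCC(=O)N1c1c(F)cccc1)=C(\C#N)[C:4](=O)[O:6][CH2:8]C=C.[Br-:3]`, and which number is meant when that barrier is quoted? O6-C8 forms and C8-Br3 breaks. O6 is the oxygen of the carboxylate group on C4 in the substrate, and C8 is the methylene carbon of the allyl bromide, the one that bears Br3. The negative charge is drawn on O6 in the substrate and on Br3 in the products. The five-membered ring of the substrate, with its sulfur, its nitrogen and its fluorophenyl group, holds neither of these two bonds. The step is an SN2 attack on an alkyl halide by a carboxylate.

How high does the saddle point of this step stand? What happens to that number when the kind of energy changes? From which zero is it counted? In what comes next, the measure is gas-phase electronic energy, from the separate molecules, save where noted. Both energies and geometries rest on OrbMol v2, a neural network potential. The calculation gives the step a barrier of 4.2 kcal/mol in electronic energy above the separated molecules. The path was followed from a single starting conformer.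

Now the kind of energy. In the treatment of low modes after Grimme, the entropy of each vibration lies between that of a harmonic oscillator and that of a free rotor, the softer the vibration the closer to the rotor, while zero-point energy and enthalpy stay harmonic. With this treatment in place, the barrier measured from the separate molecules goes up by 13.2 kcal/mol when free energy (298 K, 1 atm, low modes after Grimme) takes the place of electronic energy. The step then carries a barrier of 17.4 kcal/mol in free energy above the separated molecules.

From where else can the barrier be counted? The two partners can also be taken at the minimum they form in contact with each other. Counting from the two partners' complex instead of the separate molecules adds 11.6 kcal/mol to the electronic barrier. The same saddle point then has a barrier of 15.8 kcal/mol in electronic energy above the two partners' complex. With the kind of energy changed as well, the computed value is a barrier of 16.8 kcal/mol in free energy above the complex of both partners. The potential imitates ωB97M-V/def2-TZVPD.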